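What does it cost an aryl radical to close a ring onto its own side chain? Take the step as drawn: `c1c(C(C(=O)N(C[CH:7]=[CH2:2])c2[c:5]c(c(N3CCN(CC3)C(c3ccccc3)=O)cc2)OC)(C)C)cccc1>>c1ccccc1C(N1CCN(CC1)c1c(OC)[c:5]2[CH2:2][CH:7]CN(C(=O)C(C)(C)c3ccccc3)c2cc1)=O`. In the reactant, C5 is the radical centre of the benzene ring. One neighbour of C5 carries the methoxy group and the other carries the amide nitrogen. That nitrogen bears the allyl group, in which C7 and C2 share a double bond and C2 is the terminal methylene. The same nitrogen also bears an acyl group ending in a carbon with two methyl groups and a phenyl ring. Next to the methoxy carbon sits a piperazine ring, whose other nitrogen carries a benzoyl group. Read left to right, the step is a six-membered ring closure by an aryl radical on an allyl group.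

Which bonds must change? C5 has two carbons of the double bond within the chain, and the drawing joins it to C2. So C2-C5 forms, C2-C7 turns into a single bond, and the radical centre of the product sits on C7. How long are these two bonds at the saddle point? The computed structure shows C2-C5 measuring 2.28 Å at the transition state and a C2-C7 distance of 1.35 Å in the transition state. For comparison, the double bond of the allyl group shows C2-C7 at 1.32 Å at the path's start. With the ring closed, the computation returns a C2-C5 separation of 1.51 Å at the product end of the path and a C2-C7 distance of 1.49 Å at the path's product end.

What, then, is the price of the closure, and what does the step give back? Both energies and geometries are those of OrbMol v2, which is a neural network potential. For what comes next, the zero is the minimum on the reactant side, in gas-phase free energy (298 K, 1 atm, low modes treated after Grimme). The closure of the ring comes with a barrier of 8.8 kcal/mol. For the whole step, the calculation puts a reaction energy of -33.7 kcal/mol, from start to end of the path. The barrier comes from a single starting conformer. The potential approximates ωB97M-V with def2-TZVPD.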